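The hydrogen member: `O=[S@@:7]1[CH2:1][CH:4]=[CH:6][CH2:2][O:8]1>>O=[S:7]=[O:8].[CH2:1]=[CH:4][CH:6]=[CH2:2]`

The acetyl member: `CC(=O)[C:4]1=[CH:6][CH2:2][O:8][S@@:7](=O)[CH2:1]1>>CC(=O)[C:4]([CH:6]=[CH2:2])=[CH2:1].O=[S:7]=[O:8]`

Each of the two reactions drawn here, read from left to right, is a retro-hetero-Diels-Alder loss of sulfur dioxide from a sultine to a diene.

One group separates the two structures: where the hydrogen member has a hydrogen on C4, the acetyl member has an acetyl group, joined to C4 through its carbonyl carbon. Everything else in the drawing is the same, apart from the opposite handedness at S7, which does not affect the barriers. Each molecule is a six-membered ring running S7, C1, C4, C6, C2, O8 and back to S7. S7 also bears an oxygen outside the ring, and C4 and C6 are joined by the ring's one carbon-carbon double bond.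

In both members the ring opens at two bonds: C1-S7 breaks and C2-O8 breaks. No bond forms between atoms that were apart. Bonds already in place change as drawn: C1-C4 rises to a double bond, C6-C2 rises to a double bond, C4-C6 drops to a single bond, and O8-S7 rises to a double bond.

The acetyl group stands on C4, an atom that keeps all its neighbours, next to C1, whose bond to S7 breaks. The products are sulfur dioxide, built from S7, O8 and the outer oxygen, and a diene with the chain C1, C4, C6, C2: butadiene for the hydrogen member, and the same chain with the acetyl group still on C4 for the acetyl member.

The barriers are given in electronic energy, all of them at B3LYP-D3(BJ)/def2-SVP; each structure is the one optimised in the gas phase, with the solvent model added by a single-point calculation; two barriers that lie 1.0 kcal/mol or less apart count as too close to call; for either member a barrier is the height above the reactant at its lowest located minimum. Each member's transition state is the exo one; the endo paths are not compared here.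

In the gas phase the calculation gives 21.2 kcal/mol for the hydrogen member and 24.7 kcal/mol for the acetyl member; the hydrogen member's is the lower by 3.5 kcal/mol.

The barriers in a conductor-like polarizable continuum model of toluene are 21.5 kcal/mol for the hydrogen member and 25.1 kcal/mol for the acetyl member: the two lie 3.6 kcal/mol apart, and the hydrogen member has the lower barrier.

The change from the gas phase to the conductor-like model of toluene moves the hydrogen member's barrier by +0.3 kcal/mol and the acetyl member's by +0.4 kcal/mol; taken as the acetyl member's barrier less the hydrogen member's, the gap is +3.5 kcal/mol in the gas phase and +3.6 kcal/mol in the conductor-like model of toluene, a move of 0.1 kcal/mol.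

Across 240 counted pairs of 221 reactions in this class, the same change of medium moves a barrier by 0.3 kcal/mol in the median and a pair's gap by 0.2 kcal/mol, sizes without sign; eight of ten gaps move by 0.4 kcal/mol or less; counted over the 117 pairs whose gap is called in the gas phase: the same order in the conductor-like model of toluene in 112, the other order in none, too close to call in 5; this pair is among those counted.

Turning to a further pair of the class, what the gap is in the gas phase serves as the estimate in the conductor-like model of toluene, and eight of ten stay within 0.4 kcal/mol of that; a barrier by itself moves by 0.3 kcal/mol in the median, more than a gap (0.2 kcal/mol) but less than twice as far; how true the continuum model is lies outside these numbers.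

This pair's own move of the gap, 0.1 kcal/mol, lies within the 0.4 kcal/mol that covers eight cases of ten; the order of the two holds, with the hydrogen member the lower in the gas phase as in the conductor-like model of toluene.

How often such an estimate holds was counted on some computed cases of the class; for further cases it may hold less often.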